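`[H]/[N:8]=[NH+:7]/[CH2-:9].O1[CH2:2][CH2:5]1`

Five atoms make up the ring of reacting atoms at the saddle point: C9, N7 and N8 from `[H]/[N:8]=[NH+:7]/[CH2-:9]`, and C2 and C5 from `O1[CH2:2][CH2:5]1`. All the bonds that change lie among these atoms.

What has to happen, read from the drawn structures? C5-C9 forms and C2-N8 forms, while C2-C5 breaks. The oxygen atom stays bonded to both C2 and C5 throughout. It bridges the two carbon atoms in the product `O1[CH2:2][NH:8][NH:7][CH2:9][CH2:5]1`, a ring of six atoms as drawn. N8-N7 drops to a single bond.

Where do the structures come from? The saddle point and the minima on both sides of it were optimised at B3LYP-D3(BJ)/def2-SVP, and each further level is a single point on those structures.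

How high is the climb at the geometry's own level? A convention comes before the answer: unless something else is named, an energy here is an electronic energy at B3LYP-D3(BJ)/def2-SVP in the gas phase, and a barrier is counted from the separated molecules. The calculation finds a barrier in electronic energy above the separated molecules at B3LYP-D3(BJ)/def2-SVP in the gas phase that comes to 47.5 kcal/mol.

What does the next level make of this saddle point? Its single points yield a barrier in electronic energy above the separated molecules at M06-2X/def2-TZVP//B3LYP-D3(BJ)/def2-SVP in the gas phase that comes to 53.8 kcal/mol. Set against the geometry's own level, in electronic energy in the gas phase, the change from B3LYP-D3(BJ)/def2-SVP to M06-2X/def2-TZVP//B3LYP-D3(BJ)/def2-SVP raises the barrier, counted from the separated molecules, by 6.3 kcal/mol.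

And the remaining level? Here the result is a barrier in electronic energy above the separated molecules at ωB97M-V/def2-TZVP//B3LYP-D3(BJ)/def2-SVP in the gas phase that comes to 53.0 kcal/mol. Against the geometry's own level once again, in electronic energy in the gas phase, the change from B3LYP-D3(BJ)/def2-SVP to ωB97M-V/def2-TZVP//B3LYP-D3(BJ)/def2-SVP raises the barrier, counted from the separated molecules, by 5.6 kcal/mol.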